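`C[S@:1](=O)[O:5][CH2:8][C:4]#[C:3]c1ccoc1`

On the left stands a sulfinate ester. Sulfur S1 carries a methyl group, an oxo oxygen and O5, and O5 links it to the methylene carbon C8. C8 sits next to the alkyne carbon C4, and the other alkyne carbon, C3, bears a furan ring, joined through a ring carbon that has no bond to the ring oxygen. S1 and C3 thus stand at the two ends of a chain of five atoms: S1, O5, C8, C4, C3.

The change as drawn is `C[S@:1](=O)[O:5][CH2:8][C:4]#[C:3]c1ccoc1>>C[S@:1](=O)(=[O:5])[C:3](c1ccoc1)=[C:4]=[CH2:8]`. Reading across the arrow, C3-S1 forms and C8-O5 breaks. C4-C8 rises to a double bond, and O5-S1 rises to a double bond. C3-C4 is drawn triple on the left and double on the right. Sulfur ends up with two oxo oxygens, the methyl group and C3, and C3 keeps the furan ring. At the transition state the reacting atoms form a ring of five atoms.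

The step drawn here, read from left to right, is a [2,3] rearrangement of a propargyl sulfinate to an allenyl sulfone.

How high is the saddle point of this step? From which minimum is that height counted? And how far does the number move when the geometries stay fixed and the energy method changes?

For the energies, what follows is electronic energy at ωB97M-V/def2-TZVP on geometries from B3LYP-D3(BJ)/def2-SVP in the gas phase wherever nothing else is named, with each barrier counted from the reactant at its lowest located minimum. In the calculation the step has a barrier of 34.8 kcal/mol at ωB97M-V/def2-TZVP//B3LYP-D3(BJ)/def2-SVP in the gas phase, in electronic energy, above the reactant at its lowest located minimum.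

One molecule rearranges here, so there are no separated partners to count from. A second starting point exists all the same. The same saddle point also carries a barrier of 34.6 kcal/mol at ωB97M-V/def2-TZVP//B3LYP-D3(BJ)/def2-SVP in the gas phase, in electronic energy, above the minimum at the reactant end of the path.

Now the other levels, on the same structures. Side by side, the barrier in electronic energy above the reactant at its lowest located minimum in the gas phase, always with the saddle point and the minima on both sides as optimised at B3LYP-D3(BJ)/def2-SVP, comes to 35.0 kcal/mol at B3LYP-D3(BJ)/def2-SVP, 28.7 kcal/mol at B3LYP-D3(BJ)/def2-TZVP, 40.9 kcal/mol at M06-2X/6-31G(d) and 34.8 kcal/mol at ωB97M-V/def2-TZVP.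

Two shifts can be read against the level of the geometries. From B3LYP-D3(BJ)/def2-SVP to B3LYP-D3(BJ)/def2-TZVP//B3LYP-D3(BJ)/def2-SVP the barrier, counted from the reactant at its lowest located minimum, falls by 6.3 kcal/mol; both barriers are in electronic energy in the gas phase. From B3LYP-D3(BJ)/def2-SVP to M06-2X/6-31G(d)//B3LYP-D3(BJ)/def2-SVP the barrier, counted from the reactant at its lowest located minimum, rises by 5.9 kcal/mol; both barriers are in electronic energy in the gas phase.

Where does the step lead? The path ends at the allenyl sulfone `C=C=C(c1ccoc1)S(C)(=O)=O`. The rearrangement has a reaction energy of 1.1 kcal/mol at B3LYP-D3(BJ)/def2-SVP in the gas phase, in electronic energy, between the minima at the two ends of the path. It also has a reaction energy of -11.4 kcal/mol at ωB97M-V/def2-TZVP//B3LYP-D3(BJ)/def2-SVP in the gas phase, in electronic energy, between the minima at the two ends of the path.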